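`N[C:2](=O)[CH3:8].N/[N:7]=[CH:9]\O`

Four atoms, C2, C8, C9 and N7, make up the ring at the saddle point in which the bonds of this step change: `N[C:2](=O)[CH3:8].N/[N:7]=[CH:9]\O>>N[N:7]([C:2](N)=O)[CH:9](O)[CH3:8]`. A carbon-carbon bond forms, a carbon-nitrogen bond forms, a carbon-carbon bond breaks and a carbon-nitrogen double bond becomes a single bond: this pattern the step shares with the other members of its class, steps that start from two molecules, all from a public data set, all recomputed at one level. Membership goes by the changing bonds and by which of them share an atom, not by what else the molecules bear; the largest member has 10 non-hydrogen atoms. One molecule is acetamide, `[CH3:8][C:2](N)=O`. Its carbonyl carbon C2 bears the carbonyl oxygen, an amino group and the methyl carbon C8, which carries three hydrogens. The other molecule, `N/[N:7]=[CH:9]\O`, is a short open chain with one carbon-nitrogen double bond, between N7 and C9. N7 bears an amino group, which gives the chain a nitrogen-nitrogen single bond at that end. C9 bears a hydroxyl group and one hydrogen. Both molecules are neutral as drawn. Between them, C8-C9 forms and C2-N7 forms. C8-C2 breaks, and C9-N7 drops to a single bond. The product, `[CH3:8][CH:9](O)[N:7](N)[C:2](N)=O`, is new in its two bonds. C9 now bears the methyl carbon C8, the hydroxyl group, one hydrogen and N7, four different groups on one carbon. C2 now bears the carbonyl oxygen, its amino group and N7. N7 now has three single bonds, to C2, to C9 and to its amino group. The two barriers are taken from the separated molecules; one level serves throughout, B3LYP-D3(BJ)/def2-SVP, for geometries and harmonic frequencies too; free energies are for ideal gases at 1 atm each, 298.15 K; in this class two molecules meet at the saddle point. Three terms lead from the electronic barrier to the free energy of activation: zero-point energy, thermal enthalpy, and minus the temperature times the entropy, each as a change. In electronic energy the barrier is 71.3 kcal/mol, in free energy 85.5 kcal/mol: this step's correction comes to +14.2 kcal/mol. By itself the entropy term is +15.2 kcal/mol: two molecules that moved freely are one unit at the saddle point, and that motion is now vibration. Four in five of 41 counted steps of the class show a correction from +12.0 kcal/mol to +14.2 kcal/mol, median +13.5 kcal/mol; this step's correction lies at the upper end of that range. With only the electronic barrier of a further step in hand: add 13.5 kcal/mol, keep 1.5 kcal/mol as margin; at least four of five counted steps lay inside. On this step the rule predicts 84.8 kcal/mol, the calculation finds 85.5 kcal/mol, 0.7 kcal/mol away, inside the margin.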